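Note to self, the reaction as drawn: `c1(ccn(c1)N(c1ccncc1)C)[CH:8]=[O:9].[C@@H]1([N:2](CCC1)[C:6]1CCOC[CH:1]=1)[C:7](=O)[OH:3]>>N(n1cc([C@@H:8]([C@@H:1]2COCC/[C:6]2=[N+:2]2\[C@@H](CCC2)[C:7](=O)[O-:3])[OH:9])cc1)(C)c1ccncc1`.

The forecaster thought first of the acid as an internal proton donor. It pictured C1 attacking C8 with H3 moving from O3 to O9 in a single cyclic event. The aldehyde should be a poor electrophile because the pyrrole ring would push electron density into the carbonyl. Losing that conjugation would raise the barrier. The forecaster assumed that charge separation in the gas phase would go unassisted. It reasoned that the proton would have to move far to neutralise the growing alkoxide. It therefore expected C8-C1 to have closed in at the saddle point and H3-O3 to be stretched appreciably beyond a normal hydroxyl length.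

For the barrier, the forecaster judged that the cyclic approach would bring some enthalpic stabilisation. It expected the saddle point to lie slightly above the separated partners in electronic energy. It assumed that bringing two molecules together and freezing a tight cyclic arrangement would add a cost in free energy. Its barrier would be those two items added.

As drawn, the step is an addition of a proline enamine to an aldehyde.

Reading the drawing: two bonds form, C8-C1 and O9-H3, and one breaks, H3-O3. C6-C1 turns into a single bond, N2-C6 rises to a double bond, and C8-O9 turns into a single bond. In the product N2 carries the positive charge and O3 the negative one.

Now the calculation.

The source of both energies and geometries is OrbMol v2 (a neural network potential). For these notes, the measure is gas-phase free energy (298 K and 1 atm, low modes after Grimme), from the separate molecules.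

How high is the saddle point? The calculation arrives at a barrier that comes to 23.0 kcal/mol. The blind guess of 16.0 kcal/mol for the barrier came out 7.0 kcal/mol too low. Between the two sides stands a reaction energy of 12.5 kcal/mol between the separated, relaxed molecules of the two sides. A single starting conformer underlies the barrier.

Next, the saddle point itself. Wiberg bond orders come from GFN2-xTB. The two forming bonds show a bond order of 0.46 for C8-C1 at the transition state and a bond order of 0.30 for O9-H3, and the breaking bond shows a bond order of 0.53 for H3-O3. In the enamine part the structure has a bond order of 1.30 for C6-C1 and a bond order of 1.41 for N2-C6. The two carbon-oxygen bonds that matter here come with a bond order of 1.36 for C8-O9 and a bond order of 1.29 for O3-C7.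

Then the distances, beginning with the acid proton. The reactant has H3-O3 measuring 0.99 Å at the path's reactant end, and the saddle point has H3-O3 of length 1.11 Å at the saddle point. The guess of 1.20 Å for H3-O3 came out 0.09 Å too long. O9-H3 at the saddle point, 1.32 Å, is longer than H3-O3, 1.11 Å. The product has O9-H3 at 0.99 Å at the end of the path.

That leaves the carbon-carbon bond. The product has C8-C1 measuring 1.58 Å at the path's product end, and the saddle point shows C8-C1 of length 1.95 Å at the transition state. The forecast of 2.00 Å for C8-C1 lay 0.05 Å too long. The potential was trained to match ωB97M-V with def2-TZVPD. One shift fitted to DFT on steps of this kind lowered the energy of the saddle point by three tenths of a kcal/mol.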